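I start with the reactant as drawn, `C[C@H]1CC=C[C@H]1O`, and with its labels, `C1=C[C@@H:2]([OH:6])[C@@H:3]([CH3:9])C1`. It is a five-membered ring with one double bond. C2 is a ring carbon. It carries the hydroxyl group, O6 with H6, and it sits next to the ring double bond. C3 is the neighbouring ring carbon. It carries the methyl group, C9, and H9 is one of the methyl hydrogens.

Now the products, `[CH2:9]=[CH:3]C/C=C\[CH:2]=[O:6]` and `[H][H]`. The ring has opened. I list the changes. C3-C2 breaks. C9-H9 breaks. O6-H6 breaks. H9-H6 forms, and that gives dihydrogen. C2-O6 rises to a double bond, so C2 ends as an aldehyde carbon. C9-C3 rises to a double bond, so the old methyl carbon ends as a terminal alkene carbon. I count the loop: H6, O6, C2, C3, C9, H9. Six atoms form the ring of the transition state.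

What would one expect from the structures alone? The forecaster reasoned that expelling dihydrogen through such a loop should be costly, because two strong bonds to hydrogen would have to be given up for a single new sigma bond. It thought that opening the five-membered ring and conjugation of the new aldehyde with the existing double bond should take something off that cost. On the sequence, the forecaster pictured H9 as a hydride-like partner whose departure should go along with the ring opening, and it expected H6 to leave only as the carbonyl forms. The forecaster judged that the products should lie above the reactant, and it therefore expected the transition state toward the product side. It expected a single passage with no intermediate.

Now I walk the path. I fix the conventions: energies are given in electronic energy at B3LYP-D3(BJ)/def2-SVP in the gas phase, unless something else is named, and a barrier is counted from the minimum at the reactant end of the path. Also, by bond order is meant the Wiberg bond order in the IAO basis.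

I look at the start of the stretch. How far apart are the two hydrogens, and how long is the ring bond? The calculation gives this answer: 1% into the stretch of the path in which the bonds change, the electronic energy at B3LYP-D3(BJ)/def2-SVP in the gas phase stands at 28.3 kcal/mol above the minimum at the reactant end of the path; H9-H6 is 1.53 Å long (bond order 0.02), C9-H9 is 1.10 Å long (0.93), C3-C2 is 1.97 Å long (0.85), O6-H6 is 0.99 Å long (0.84).

Next I ask where the top is. According to the calculation, the transition state comes at 56% of the stretch of the path in which the bonds change. On its position: the blind forecast that the transition state would be late holds: judged by how far the bond changes have come, the transition state is late.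

How high is that top? The calculation gives a barrier of 75.9 kcal/mol in electronic energy above the minimum at the reactant end of the path at B3LYP-D3(BJ)/def2-SVP in the gas phase. On the same geometry it gives a barrier of 86.2 kcal/mol in electronic energy above the minimum at the reactant end of the path at ωB97M-V/def2-TZVP//B3LYP-D3(BJ)/def2-SVP in the gas phase. On the height: the blind forecast of 65.0 kcal/mol for the barrier in electronic energy above the minimum at the reactant end of the path at B3LYP-D3(BJ)/def2-SVP in the gas phase came out 10.9 kcal/mol too low.

Now the two bonds to hydrogen. Which goes when? On the sequence: the blind forecast that C9-H9 would change before O6-H6 along the path does not hold: along the path C9-H9 and O6-H6 change together. At the top itself, C9-H9 and O6-H6 are about equally far along at the transition state.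

I move past the top. What I want to see there is the dihydrogen pair and what remains of its old ties to carbon and oxygen. The calculation shows that 76% into the stretch of the path in which the bonds change, the electronic energy at B3LYP-D3(BJ)/def2-SVP in the gas phase stands at 69.3 kcal/mol above the minimum at the reactant end of the path; H9-H6 is 0.77 Å long (bond order 0.82), C9-H9 is 1.86 Å long (0.09), C3-C2 is 2.36 Å long (0.14), O6-H6 is 1.61 Å long (0.11).

One question is left, the number of stages. On the shape of the path: the blind forecast that the path would run in one stage holds: along the path the bonds change in one stage.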